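The difluoromethyl member is `FC(F)[C:1](=[CH2:6])[N-:3][N+:9]#[C:7]c1ccccc1>>FC(F)[C:1]1=[N:3][N:9]=[C:7](c2ccccc2)[CH2:6]1`, and the methyl member is `C[C:1](=[CH2:6])[N-:3][N+:9]#[C:7]c1ccccc1>>C[C:1]1=[N:3][N:9]=[C:7](c2ccccc2)[CH2:6]1`. Taken from left to right as drawn, each of the two reactions is a 1,5-electrocyclisation of an N-vinyl nitrile imine.

The two reactions differ in a single group on C1: a difluoromethyl group in the difluoromethyl member, a methyl group in the methyl member. On the left-hand side of each stands an open chain. C1 carries a double bond to the methylene carbon C6 and a single bond to N3. N3 bears a negative formal charge and is joined to N9, which bears a positive formal charge. N9 is triply bonded to C7, the carbon that carries the phenyl ring. On the right-hand side of each stands an uncharged five-membered ring of C1, N3, N9, C7 and C6. The C7-C6 bond is new on this side, and it closes the ring. C1-C6 drops to a single bond. N3-C1 rises to a double bond. C7-N9 drops from a triple to a double bond. No connection between atoms is gone. On both sides the changed group is bonded to C1, so it sits on an atom whose bonds change, and C1 is the direct neighbour of C6, one end of the new bond.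

The same structures, optimised at B3LYP-D3(BJ)/def2-SVP, are used for both kinds of energy, and the harmonic frequencies come from that level; lower means further towards the negative; at 1.0 kcal/mol or less apart, two reaction energies are too close to call; the four reaction energies are computed at B3LYP-D3(BJ)/def2-SVP for the gas phase; one definition serves both members: right-hand side less left-hand side, taken between the reactant and the product, each at its lowest located minimum; each free energy is that of ideal gases at 1 atm and 298.15 K. In electronic energy the difluoromethyl member shows a reaction energy of -38.7 kcal/mol, the methyl member one of -40.3 kcal/mol; the methyl member's reaction energy is the lower of the two, by 1.6 kcal/mol. Taken in free energy, the reaction energy is -35.1 kcal/mol in the difluoromethyl member's case and -36.7 kcal/mol in the methyl member's; the methyl member's reaction energy is the lower of the two, by 1.6 kcal/mol. Subtracting the difluoromethyl member's reaction energy from the methyl member's gives the energy of a formal exchange: the methyl member's reaction forwards, the difluoromethyl member's backwards. The step from electronic energy to free energy changes the reaction energy of the difluoromethyl member by +3.6 kcal/mol and that of the methyl member by +3.6 kcal/mol: the difference stays at -1.6 kcal/mol, the same to the tenth. The count for this class covers 86 pairs built from 59 reactions: 0.3 kcal/mol is the median size of a difference's change, 3.6 kcal/mol that of a reaction energy's shift; in eight pairs out of ten the change is 0.7 kcal/mol or less; a lower member is named in electronic energy in 54 pairs; in free energy that member stays lower in 49, gives way in none, and the call is too close in 5; the pairs counted for the class include this pair. In the case of one more pair from this class, take the difference in free energy to be its value in electronic energy: within 0.7 kcal/mol of that value eight times out of ten; of the 54 ranked pairs the ranking survives in 49; for a single reaction energy the median shift is 3.6 kcal/mol: at least twice a difference's 0.3 kcal/mol; the 0.7 kcal/mol reflects how the differences scatter, not how accurate the harmonic treatment is. In this pair the difference is the same to the tenth at both settings, within the rule's 0.7 kcal/mol; and the methyl member keeps the lower reaction energy from electronic energy to free energy.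

How often such an estimate holds was counted on some computed cases of the class; for further cases it may hold less often.

On the same geometries the more reliable ωB97M-V/def2-TZVP gives electronic reaction energies of -50.5 kcal/mol for the difluoromethyl member and -51.4 kcal/mol for the methyl member.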